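`c1c[c:9]([B:8]2OCCO2)co1.C1CC1[C:4](=[O:5])[OH:2]`

Boron B8 sits in a five-membered ring with two oxygen atoms and carries C9 of a furan ring as its third substituent. In the partner, a carboxylic acid, C4 bears a cyclopropyl group, a doubly bonded O5 and the oxygen O2, which carries H2. The step as drawn is `c1c[c:9]([B:8]2OCCO2)co1.C1CC1[C:4](=[O:5])[OH:2]>>c1c[cH:9]co1.C1CO[B:8]([O:5][C:4](C2CC2)=[O:2])O1`. As drawn, from left to right, this step is a protonolysis of a carbon-boron bond by a carboxylic acid through a six-membered ring. Two bonds form, B8-O5 and C9-H2, and two break, B8-C9 and H2-O2.

The forecaster reasoned that the ring oxygens would reduce the Lewis acidity of B8. It judged that coordination of O5 to B8 would not be strongly favorable on its own. The forecaster concluded that the gas-phase barrier would have to pay for this. The forecaster expected the polar H2-O2 bond to stretch easily once O5 made contact with B8, mistakenly supposing that this contact built negative charge on the carboxylate, when in fact it draws electron density from the carboxyl group toward boron. It reasoned that C9-H2 would form reluctantly and only once boron coordination had given C9 nucleophilic character. H2-O2 should lengthen before C9-H2 shortens. The forecaster expected the transition state to sit near the middle of the path because H2 would have to reach an initially poor acceptor. It pictured two stages, ring closure with transfer of H2 and then release of B8-C9.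

Energies are given in electronic energy at B3LYP-D3(BJ)/def2-SVP in the gas phase and a barrier is counted from the complex of the two partners, unless something else is named. Charges are IAO charges and bond orders are Wiberg bond orders in the IAO basis.

The bonds to look at are B8-O5, C9-H2, B8-C9 and H2-O2: 1% of the way along the stretch of the path in which the bonds change, the electronic energy at B3LYP-D3(BJ)/def2-SVP in the gas phase lies 5.8 kcal/mol above the complex of the two partners; B8-O5 measures 2.19 Å (bond order 0.18), C9-H2 measures 2.14 Å (0.04), B8-C9 measures 1.56 Å (0.95), H2-O2 measures 0.98 Å (0.78). Next, the atom to look at is H2: 65% of the way along that stretch, the energy lies at 24.0 kcal/mol; B8-O5 measures 1.53 Å (bond order 0.72), C9-H2 measures 1.28 Å (0.46), B8-C9 measures 1.74 Å (0.64), H2-O2 measures 1.34 Å (0.33). The point at 65% of that stretch is not the path's end: its energy stands 34.8 kcal/mol above the minimum at the product end of the path. The step carries a -10.8 kcal/mol reaction energy at B3LYP-D3(BJ)/def2-SVP in the gas phase, in electronic energy, between the minima at the two ends of the path.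

Where does the transition state lie? The blind forecast that the transition state would be central holds: at the transition state the four forming and breaking bonds stand, on average, at 53% of their change in bond order; under 40% counts as early and over 60% as late, so it is central; the per cent of the stretch measures something else, the place on the way. Two comparisons concern B8-O5: at the transition state, C9-H2 is less advanced than B8-O5, and at the transition state, B8-O5 is further along than B8-C9.

Do the bonds change together or one after the other? The blind forecast that the path would run in two stages does not hold: along the path the bonds change in one stage. For the two bonds at H2, H2-O2 reaches half of its change at 64% of the stretch of the path in which the bonds change, and C9-H2 reaches half of its change at 66% of that stretch. The blind forecast that H2-O2 would change before C9-H2 along the path does not hold: along the path H2-O2 and C9-H2 change together.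

How high is the barrier? The calculation gives a barrier of 26.5 kcal/mol at ωB97M-V/def2-TZVP//B3LYP-D3(BJ)/def2-SVP in the gas phase, in electronic energy, above the complex of the two partners. On the path itself, the figure is a barrier of 24.0 kcal/mol at B3LYP-D3(BJ)/def2-SVP in the gas phase, in electronic energy, above the complex of the two partners. The blind forecast of 28.0 kcal/mol for the barrier in electronic energy above the complex of the two partners at B3LYP-D3(BJ)/def2-SVP in the gas phase was 4.0 kcal/mol too high.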